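The ring of atoms in which the bonds change stands at the saddle point of this reaction and has five members: `N/[N:1]=[NH+:9]/[CH2-:7].C[CH3:2]>>C[CH2:2][CH2:7][NH:9][NH:1]N`. The steps of one class all share one pattern of changing bonds between the same elements; in this step a carbon-carbon bond forms, a hydrogen-nitrogen bond forms, a carbon-hydrogen bond breaks and a nitrogen-nitrogen double bond becomes a single bond; the members are steps that start from two molecules, taken from a public data set and computed anew. The class takes in which changing bonds share an atom and leaves out all else in a structure; in size the members go up to 9 non-hydrogen atoms.

Which molecules bring these atoms? One partner is `[CH2-:7]/[NH+:9]=[N:1]/N`, an open chain of one carbon and three nitrogens. Its methylene end, C7, carries a formal negative charge and is bonded to N9. N9 carries one hydrogen and a formal positive charge, and a double bond joins it to N1. N1 bears an amino group. The other partner is ethane, `C[CH3:2]`. C2 is one of its two carbons; it bears the methyl group and three hydrogens, and H2 is one of these.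

Which atoms make up the ring? Its members, taken in turn, are C2, C7, N9, N1 and H2.

What changes among them? C7-C2 forms and joins the methylene end to the ethane carbon. C2-H2 breaks. N1-H2 forms, on the nitrogen that carries the amino group. N1-N9 drops to a single bond.

What is new in the product? `C[CH2:2][CH2:7][NH:9][NH:1]N` is an open chain of three carbons and three nitrogens, and C7 and N9 are neutral in it. C2 now bears C7 in place of H2. C7 is a methylene group between C2 and N9. N1 bears the former H2, N9 and the amino group.

In this class two molecules meet at the saddle point; its barriers here are measured from the separated molecules, at B3LYP-D3(BJ)/def2-SVP, on that level's own geometries and harmonic frequencies, each gas ideal at 1 atm, 298.15 K. To the electronic barrier are added the changes in zero-point energy and thermal enthalpy and the entropy term, which is minus the temperature times the change in entropy. This step has an electronic barrier of 39.4 kcal/mol; in free energy it stands at 48.5 kcal/mol: a correction of +9.1 kcal/mol. By itself the entropy term is +10.7 kcal/mol: two molecules that moved freely are one unit at the saddle point, and that motion is now vibration. Four in five of 36 counted steps of the class show a correction from +8.4 kcal/mol to +10.7 kcal/mol, median +9.2 kcal/mol; this step's correction lies inside that range. With 9.2 kcal/mol added, the electronic barrier met the barrier in free energy within 1.5 kcal/mol in at least four of five counted steps; the same serves for a further step of the class. Here: 39.4 kcal/mol plus 9.2 kcal/mol makes 48.6 kcal/mol, against 48.5 kcal/mol computed: 0.1 kcal/mol apart, inside the margin.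

How often such an estimate holds was counted on some computed cases of the class; for further cases it may hold less often.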